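`CC(C)(C)[n:8]1[n:7][cH:1][n:3][n:6]1>>CC(C)(C)[N-:8][N+:7]#[CH:1].[N:3]#[N:6]`

`COc1ccc(-[n:8]2[n:7][cH:1][n:3][n:6]2)cc1>>COc1ccc([N-:8][N+:7]#[CH:1])cc1.[N:3]#[N:6]`

Taken from left to right as drawn, the one reaction is a loss of dinitrogen from a 2-substituted tetrazole to a nitrile imine and so is the other.

The tert-butyl member and the 4-methoxyphenyl member share one ring and one set of bond changes. On the left-hand side of each stands a single molecule built on a five-membered ring of four nitrogens and one carbon, running N8, N7, C1, N3, N6 and closing back on N8, with a hydrogen on C1. On the right-hand side of each stand two molecules: dinitrogen, made of N3 and N6, and an open chain of C1, N7 and N8, in which N7 carries a formal positive charge and N8 a formal negative one. The ring bonds C1-N3 and N8-N6 break. No new pair of atoms is joined; C1-N7 and N3-N6, bonded on the left-hand side already, are drawn as triple bonds on the right-hand side.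

One group is changed from one member to the other, the substituent on N8. In the tert-butyl member, N8 is bonded to a quaternary carbon carrying three methyl groups. In the 4-methoxyphenyl member, N8 is bonded to a carbon of a benzene ring, with the methoxy group on the ring carbon opposite. On the left-hand side the group sits directly on an atom whose bond changes, N8 being one end of the N8-N6 bond that breaks. On the right-hand side it sits on N8 at the negatively charged end of the chain, next to N7.

Which member has the lower, that is the more negative, reaction energy is said only for differences above 1.0 kcal/mol; a reaction energy is, for both members, the difference between the separate, relaxed molecules of the two sides, left-hand side subtracted from right-hand side; structures are not part of the comparison: reactants and products are those of B3LYP-D3(BJ)/def2-SVP, and so are the harmonic frequencies; the four reaction energies are computed at B3LYP-D3(BJ)/def2-SVP for the gas phase; each free energy is that of ideal gases at 1 atm and 298.15 K; where one molecule becomes two, vibration is traded for the free motion of a further molecule, and the entropy so gained puts the reaction energy in free energy below the electronic one.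

In electronic energy, 26.6 kcal/mol is computed as the reaction energy of the tert-butyl member, 22.2 kcal/mol as that of the 4-methoxyphenyl member; the two differ by 4.4 kcal/mol, with the 4-methoxyphenyl member the lower.

In free energy the reaction energy of the tert-butyl member is 10.1 kcal/mol and that of the 4-methoxyphenyl member 6.0 kcal/mol; the 4-methoxyphenyl member's reaction energy is the lower of the two, by 4.1 kcal/mol.

The difference, the 4-methoxyphenyl member's reaction energy less the tert-butyl member's, is what a formal exchange would cost or give: the 4-methoxyphenyl member's reaction forwards together with the tert-butyl member's backwards.

The shifts from electronic energy to free energy are -16.5 kcal/mol (the tert-butyl member) and -16.2 kcal/mol (the 4-methoxyphenyl member); the difference was -4.4 kcal/mol and becomes -4.1 kcal/mol: a change of 0.3 kcal/mol.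

Within the class (46 counted pairs from 46 reactions), this change of the kind of energy shifts a reaction energy by 16.2 kcal/mol and the difference within a pair by 0.3 kcal/mol, median sizes; in eight pairs out of ten the difference changes by at most 0.9 kcal/mol; of 29 pairs with a lower member in electronic energy, that member is still the lower in free energy in 23, the other one in none, and the call is too close in 6; this pair was itself counted.

Given a further pair from this class, the difference in free energy can be put equal to the one in electronic energy, a rule that is off by 0.9 kcal/mol or less eight times out of ten; of the 29 ranked pairs the ranking survives in 23; for a single reaction energy the median shift is 16.2 kcal/mol, two times the difference's 0.3 kcal/mol or more; what is measured is the change of the kind of energy, not the error of the harmonic treatment.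

This pair's own difference changes by 0.3 kcal/mol between the two settings, within the rule's 0.9 kcal/mol; and the 4-methoxyphenyl member keeps the lower reaction energy from electronic energy to free energy.

How often such an estimate holds was counted on some computed cases of the class; for further cases it may hold less often.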